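`C[C:6]1=[C:8](Br)[CH2:7][S:4](=O)(=O)[CH2:1]1`

What has to be made and what has to be broken among C7-S4, C1-S4, C7-C8, C6-C1 and C8-C6 in `C[C:6]1=[C:8](Br)[CH2:7][S:4](=O)(=O)[CH2:1]1>>C[C:6]([C:8](Br)=[CH2:7])=[CH2:1].O=[S:4]=O`? As drawn, from left to right, this step is a cheletropic loss of sulfur dioxide from a 3-sulfolene to a diene.

What is the reactant? It is a ring of five atoms, running S4, C1, C6, C8, C7 and closing from C7 back to S4. S4 carries two oxygen atoms, each joined to it by a double bond. C1 and C7 are the two ring methylene carbons, one on each side of S4. C6 and C8 share the one carbon-carbon double bond of the ring.

What sits on the carbons of that double bond? C6 carries a methyl group and C8 carries a bromine atom. C1 is therefore attached to the carbon with the methyl group, and C7 to the carbon with the bromine atom. The two bonds to S4 thus stand on methylene carbons with different neighbours.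

Which bonds break? C7-S4 breaks and C1-S4 breaks. These are the only two links between S4 and the carbon frame, and S4 leaves with its two oxygen atoms as sulfur dioxide.

What happens in the carbon frame? C7-C8 rises to a double bond, C6-C1 rises to a double bond, and C8-C6 drops to a single bond. No bond forms between atoms that are unbonded in the reactant, and no bond to hydrogen changes.

What is new in the diene? The ring is gone: C1, C6, C8 and C7 make an open chain with a methylene group at each end, and C6 and C8 keep the methyl group and the bromine atom.

Barriers from the reactant at its lowest located minimum, in electronic energy, in the gas phase, on geometries optimised at B3LYP-D3(BJ)/def2-SVP. 22.0 kcal/mol at B3LYP/def2-SVP, 21.7 kcal/mol at B3LYP-D3(BJ)/def2-SVP: this step's barrier moves by -0.3 kcal/mol between the two. For that change the class's median is 0.0 kcal/mol over 477 steps computed alike; eight of ten lie between -1.0 kcal/mol and +1.1 kcal/mol; this step lies inside that span. A small median move, 0.0 kcal/mol: on a next step of this class computed alike allow for 1.1 kcal/mol around the barrier at B3LYP/def2-SVP with the median added: so near the sum came to the barrier at B3LYP-D3(BJ)/def2-SVP in eight of ten or more of these steps. This step's own sum, 22.0 kcal/mol, misses its barrier at B3LYP-D3(BJ)/def2-SVP by 0.3 kcal/mol: within the allowance. B3LYP-D3(BJ)/def2-SVP puts this step's barrier too low: on the same geometries ωB97M-V/def2-TZVP gives 35.8 kcal/mol.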